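The 4-chlorophenyl member: `Clc1ccc(C(c2ccc(Cl)cc2)[S@H+:8][SiH2-:4])cc1>>Clc1ccc(C(c2ccc(Cl)cc2)[S:8][SiH3:4])cc1`

The 3-chlorophenyl member: `Clc1cccc(C(c2cccc(Cl)c2)[S@H+:8][SiH2-:4])c1>>Clc1cccc(C(c2cccc(Cl)c2)[S:8][SiH3:4])c1`

Each of the two reactions drawn here, read from left to right, is a shift of a hydrogen from sulfur to silicon in the Lewis adduct of a silylene with a single thiol molecule, the second half of the insertion into the S-H bond, computed in the gas phase.

The working end of the molecule is the same in both reactions. A sulfur, S8, carries one hydrogen, H8, and is bonded to a silicon, Si4, which has two hydrogens of its own. As drawn, S8 bears a formal plus charge and Si4 a formal minus charge. S8 is also bonded to a carbon that holds one hydrogen and two chlorophenyl rings.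

The bond work is short: Si4-H8 forms and S8-H8 breaks. H8 changes partner, S8 and Si4 stay joined, and the carbon stays on S8.

The one change from member to member is the place of the chlorine on the rings. Each ring carries one chlorine, which makes two per molecule. In the 4-chlorophenyl member, it stands on the ring carbon opposite the point of attachment. In the 3-chlorophenyl member, it stands one position round from there. The reacting atoms are S8, Si4 and H8. The carbon next to S8 holds the rings, and the chlorine sits out on the ring, further off from the reacting atoms in both members.

The products are neutral sulfides, with no formal charge on S8 or Si4. Si4 now carries three hydrogens, and S8 links it to the carbon with the two rings.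

The geometries come from B3LYP-D3(BJ)/def2-SVP for both levels; both members' barriers are counted from the reactant at its lowest located minimum; every barrier below is an electronic energy in the gas phase; at 1.0 kcal/mol or less a gap counts as too close to call.

At M06-2X/def2-TZVP the calculation gives 17.2 kcal/mol for the 4-chlorophenyl member and 18.0 kcal/mol for the 3-chlorophenyl member: 0.8 kcal/mol apart, and so too close to call.

For the 4-chlorophenyl member the barrier at ωB97M-V/def2-TZVP is 17.9 kcal/mol, for the 3-chlorophenyl member it is 19.0 kcal/mol; the gap is 1.1 kcal/mol, and the lower barrier is the 4-chlorophenyl member's.

Going from M06-2X/def2-TZVP to ωB97M-V/def2-TZVP, the barrier of the 4-chlorophenyl member moves by +0.7 kcal/mol, that of the 3-chlorophenyl member by +1.0 kcal/mol; with its sign, as the 3-chlorophenyl member's barrier less the 4-chlorophenyl member's, the gap reads +0.8 kcal/mol and then +1.1 kcal/mol: a move of 0.3 kcal/mol.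

Across 123 counted pairs of 117 reactions in this class, a gap moves by 0.1 kcal/mol in the median where a barrier moves by 1.1 kcal/mol (sizes alone), and by 0.3 kcal/mol or less in eight pairs of ten; 61 of the pairs have a gap that is called at M06-2X/def2-TZVP: at ωB97M-V/def2-TZVP the order is kept in 57 of these, turned round in none and too close to call in 4; the class's count takes in this pair too.

If a further pair of this class is in question, the gap at ωB97M-V/def2-TZVP is estimated as the gap at M06-2X/def2-TZVP, plus or minus 0.3 kcal/mol in eight cases of ten; a barrier by itself moves by 1.1 kcal/mol in the median, at least twice as far as a gap (0.1 kcal/mol); what is counted is what the change of level does to a pair's gap, not the error of either level.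

Here the gap moves by 0.3 kcal/mol, which is within the allowance of 0.3 kcal/mol; the order of the two is too close to call at M06-2X/def2-TZVP and called at ωB97M-V/def2-TZVP, with the 4-chlorophenyl member the lower.

How often such an estimate holds was counted on some computed cases of the class; for further cases it may hold less often.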